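What barrier and what transition state belong to the step `CC[C:2](=[O:7])/[CH:9]=[CH:4]\[O:3][SiH3:5]>>CC/[C:2]([O:7][SiH3:5])=[CH:9]/[CH:4]=[O:3]`, judged from the structures alone and then by calculation?

The forecaster could see the two structures, the bonds that change, the level of theory, the medium and the question, and it could see no number of the calculation. In the reactant the silyl group stands on O3. O3 is bonded to C4, C4 to C9 and C9 to C2, and C2 carries O7 and an ethyl group. In the product the silyl group stands on O7, and O3 is the oxygen of an aldehyde group. O7-Si5 forms and O3-Si5 breaks. In the same step C4-O3 rises to a double bond, C2-C9 rises to a double bond, O7-C2 drops to a single bond and C9-C4 drops to a single bond. The step drawn here, read from left to right, is a 1,5-shift of a silyl group between the two oxygens of a silyl enol ether of a 1,3-dicarbonyl compound.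

Three questions follow from these structures: how high the barrier stands, how long the two silicon-oxygen bonds are at the transition state, and what that transition state looks like. The forecaster judged reactant and product to be close in energy because both were silyl enol ethers conjugated with a carbonyl group. The forecaster concluded that such a balanced step should have a central transition state. It reasoned that silicon could bind two oxygens at once with little penalty. It pictured one passage through a pentacoordinate-like silicon with no dissociation on the way. It still expected to pay for that passage because the silyl group would have to lose part of its bond to O3 while the bond to O7 was incomplete. The forecaster reasoned that a symmetric transition state should have two equal silicon-oxygen distances. Each distance was expected to stretch beyond the length of a normal single bond because silicon would hold two partial bonds.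

The energies come next. For these, what follows is electronic energy at B3LYP-D3(BJ)/def2-SVP in the gas phase wherever nothing else is named, with each barrier counted from the minimum at the reactant end of the path. The overall step comes with a 1.1 kcal/mol reaction energy in electronic energy between the minima at the two ends of the path at B3LYP-D3(BJ)/def2-SVP in the gas phase. How high is the climb between the two ends? The calculation gives a barrier in electronic energy above the minimum at the reactant end of the path at B3LYP-D3(BJ)/def2-SVP in the gas phase that comes to 6.3 kcal/mol. The blind forecast of 22.0 kcal/mol for the barrier in electronic energy above the minimum at the reactant end of the path at B3LYP-D3(BJ)/def2-SVP in the gas phase came out 15.7 kcal/mol too high.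

What kind of path connects the two ends? The path has a single stage.

How long are the silicon-oxygen bonds on the way? The path opens with O3-Si5 at 1.72 Å at the reactant end of the path, and next comes O3-Si5 at 1.90 Å at the transition state. The forecast of 2.02 Å for O3-Si5 came out 0.12 Å too long, which counts as a hit. On the other oxygen, the computed geometry ends with O7-Si5 at 1.72 Å at the product end of the path, and it passes through O7-Si5 at 1.91 Å at the transition state. The forecast of 2.02 Å for O7-Si5 came out 0.11 Å too long, which counts as a hit.

Now the electrons. By bond order is meant the Wiberg bond order in the IAO basis, by charge the IAO charge. The migrating silicon shows a charge of 0.87 e on Si5 at the reactant end of the path and a charge of 0.85 e on Si5 at the transition state. The departing oxygen shows a charge of -0.52 e on O3 at the reactant end of the path and a charge of -0.45 e on O3 at the transition state. The receiving oxygen shows a charge of -0.44 e on O7 at the reactant end of the path and a charge of -0.47 e on O7 at the transition state.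

Along the chain of carbon and oxygen atoms, the optimised structure has a C2-C9 bond order of 1.33 and a C4-O3 bond order of 1.43. The other two bonds of the chain show an O7-C2 bond order of 1.40 and a C9-C4 bond order of 1.40. At silicon itself the calculation has an O7-Si5 bond order of 0.47 and an O3-Si5 bond order of 0.47.

How far has each bond at silicon come? O7-Si5 stands at 61% of its change in bond order, and O3-Si5 stands at 40% of its change in bond order. The two forming and breaking bonds have made 50% of their change in bond order on average, with a synchronicity of 0.79 at the transition state.

The look of the transition state remains. The blind forecast that the transition state would be central holds: the saddle point is central.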